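`C1CC1[N+:4](=[CH2:1])[O-:7].Fc1c(F)c(F)c([C:9]#[CH:5])c(F)c1F`

The ring in which the bonds change has five atoms, C1, N4, O7, C5 and C9, and the drawing shows how they come together: `C1CC1[N+:4](=[CH2:1])[O-:7].Fc1c(F)c(F)c([C:9]#[CH:5])c(F)c1F>>Fc1c(F)c(F)c([C:9]2=[CH:5][O:7][N:4](C3CC3)[CH2:1]2)c(F)c1F`. As drawn, from left to right, this step is a 1,3-dipolar cycloaddition of a nitrone to an alkyne. In the nitrone, C1 is the methylene end, bonded to N4; N4 carries the formal positive charge and the cyclopropyl group, and O7 carries the formal negative charge. In the alkyne, C9 bears the pentafluorophenyl ring and C5 bears the hydrogen. Two bonds form, C1-C9 and O7-C5. C1-N4 drops to a single bond, and C9-C5, drawn triple on the left, stands double on the right.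

Anyone planning this reaction wants one figure for the height of the pass. Which figure is that? How far apart do the figures lie when the same saddle point is counted in different kinds of energy? And how far apart do they lie when other methods are applied to the same structures?

Start with the convention: unless something else is named, barriers are counted from the separated molecules and given in electronic energy, in the gas phase, at ωB97M-V/def2-TZVP//B3LYP-D3(BJ)/def2-SVP. For this pair of molecules the calculation finds a barrier of 11.9 kcal/mol at ωB97M-V/def2-TZVP//B3LYP-D3(BJ)/def2-SVP in the gas phase, in electronic energy, above the separated molecules. Counting the zero-point energy of the vibrations, the saddle point stands at a barrier of 13.0 kcal/mol at ωB97M-V/def2-TZVP//B3LYP-D3(BJ)/def2-SVP in the gas phase, in electronic energy with zero-point energy, above the separated molecules. Enthalpy is the next kind of energy, and with it the figure is a barrier of 12.7 kcal/mol at ωB97M-V/def2-TZVP//B3LYP-D3(BJ)/def2-SVP in the gas phase, in enthalpy, above the separated molecules. Free energy comes next, where the calculation arrives at a barrier of 24.5 kcal/mol at ωB97M-V/def2-TZVP//B3LYP-D3(BJ)/def2-SVP in the gas phase, in free energy (harmonic, 1 atm), above the separated molecules.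

The treatment of low modes after Grimme gives each vibration an entropy between that of a harmonic oscillator and that of a free rotor, closer to the rotor the softer the vibration, while zero-point energy and enthalpy stay harmonic. Treated that way, the same saddle point shows a barrier of 26.2 kcal/mol at ωB97M-V/def2-TZVP//B3LYP-D3(BJ)/def2-SVP in the gas phase, in free energy (low modes after Grimme, 1 atm), above the separated molecules. The standard state is the last item among the kinds of energy. Changed to the molar scale, the harmonic treatment yields a barrier of 22.6 kcal/mol at ωB97M-V/def2-TZVP//B3LYP-D3(BJ)/def2-SVP in the gas phase, in free energy (harmonic, 1 M), above the separated molecules, and the treatment after Grimme yields a barrier of 24.3 kcal/mol at ωB97M-V/def2-TZVP//B3LYP-D3(BJ)/def2-SVP in the gas phase, in free energy (low modes after Grimme, 1 M), above the separated molecules.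

Now the method, with the geometries left as they are. One set of structures, the saddle point and the minima on both sides as optimised at B3LYP-D3(BJ)/def2-SVP, gives a barrier in electronic energy above the separated molecules in the gas phase of 7.4 kcal/mol at B3LYP-D3(BJ)/def2-SVP, 9.0 kcal/mol at M06-2X/6-31G(d), 9.9 kcal/mol at PBE0-D3(BJ)/def2-TZVP, 12.5 kcal/mol at ωB97X-D/6-311+G(d,p) and 11.9 kcal/mol at ωB97M-V/def2-TZVP. Each of these can be held against the method that produced the geometries. Set against B3LYP-D3(BJ)/def2-SVP, M06-2X/6-31G(d)//B3LYP-D3(BJ)/def2-SVP raises the barrier, counted from the separated molecules, by 1.6 kcal/mol; both barriers are in electronic energy in the gas phase. Next in line, set against B3LYP-D3(BJ)/def2-SVP, PBE0-D3(BJ)/def2-TZVP//B3LYP-D3(BJ)/def2-SVP raises the barrier, counted from the separated molecules, by 2.5 kcal/mol; both barriers are in electronic energy in the gas phase. The third comparison runs the same way: set against B3LYP-D3(BJ)/def2-SVP, ωB97X-D/6-311+G(d,p)//B3LYP-D3(BJ)/def2-SVP raises the barrier, counted from the separated molecules, by 5.1 kcal/mol; both barriers are in electronic energy in the gas phase.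

The path ends at the five-membered ring of the product. The step has a reaction energy of -42.6 kcal/mol at B3LYP-D3(BJ)/def2-SVP in the gas phase, in electronic energy, between the minima at the two ends of the path. It also has a reaction energy of -44.1 kcal/mol at ωB97M-V/def2-TZVP//B3LYP-D3(BJ)/def2-SVP in the gas phase, in electronic energy, between the minima at the two ends of the path.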